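Notes to self, groups before anything else. The drawn reaction is `C=[C:2](C)[NH:7]C(=O)O[N:9]=[CH2:6]>>C=[C:2](C)[N:9]1OC(=O)[NH:7][CH2:6]1`.

On the left, C2 carries a methyl group and a terminal methylene and is bonded to N7. N7 carries one hydrogen and the carbonyl carbon. That carbonyl carbon is tied through a single oxygen to N9, and N9 is double-bonded to the methylene carbon C6. The chain runs from C2 through N7, the carbonyl carbon and the oxygen to N9 and ends at C6. On the right, N9 bears C2 with its methyl and methylene groups, N7 still has its hydrogen and the carbonyl carbon, and C6 now bridges N7 and N9. The ring on the right has five atoms: two nitrogens, the oxygen, the carbonyl carbon and a methylene carbon.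

Bond bookkeeping: C6-N7 forms, N9-C2 forms, N7-C2 breaks, and C6-N9 drops to a single bond. Two bonds form and one breaks. C2 thus changes nitrogen, from N7 to N9, while C6 takes on N7 as a new partner. The reacting atoms C6, N7, C2 and N9 make up the ring of four atoms at the transition state.

Now the path. Unless something else is named, an energy here is an electronic energy at B3LYP-D3(BJ)/def2-SVP in the gas phase, and a barrier is counted from the minimum at the reactant end of the path. Bond orders are Wiberg bond orders in the IAO basis. The atoms to watch are C6, N7, N9 and C2, and in the calculation at 1% of the stretch of the path in which the bonds change the electronic energy at B3LYP-D3(BJ)/def2-SVP in the gas phase is 29.9 kcal/mol above the minimum at the reactant end of the path, with C6-N7 at 2.26 Å (bond order 0.09), N9-C2 at 2.80 Å (0.01), N7-C2 at 1.45 Å (0.98). The path runs in two stages through a single transition state, with no minimum between them.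

Do C6-N7 and N7-C2 change together or one after the other? Along the path C6-N7 changes before N7-C2. And C6-N7 against N9-C2, the two bonds that form? Along the path N9-C2 lags behind C6-N7.

Where does the transition state lie? The transition state lies at 65% of the stretch of the path in which the bonds change, and judged by how far the bond changes have come, the transition state is late. How far have C6-N7, N9-C2 and N7-C2 come at that saddle point? At 65% of the stretch of the path in which the bonds change the electronic energy at B3LYP-D3(BJ)/def2-SVP in the gas phase is 75.7 kcal/mol above the minimum at the reactant end of the path, with C6-N7 at 1.48 Å (bond order 0.92), N9-C2 at 2.15 Å (0.40), N7-C2 at 1.86 Å (0.53). How high is that saddle point? The climb comes out as a barrier in electronic energy above the minimum at the reactant end of the path at B3LYP-D3(BJ)/def2-SVP in the gas phase that comes to 75.7 kcal/mol. Beside it stands a barrier in electronic energy above the minimum at the reactant end of the path at ωB97M-V/def2-TZVP//B3LYP-D3(BJ)/def2-SVP in the gas phase that comes to 72.6 kcal/mol.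

Turning to N9-C2 and N7-C2, at 98% of the stretch of the path in which the bonds change the electronic energy at B3LYP-D3(BJ)/def2-SVP in the gas phase is 26.1 kcal/mol above the minimum at the reactant end of the path, with C6-N7 at 1.45 Å (bond order 0.98), N9-C2 at 1.67 Å (0.90), N7-C2 at 2.36 Å (0.03). At 98% of that stretch the path is not yet at its end: the energy there lies 33.9 kcal/mol above the minimum at the product end of the path. The step has a reaction energy of -7.8 kcal/mol in electronic energy between the minima at the two ends of the path at B3LYP-D3(BJ)/def2-SVP in the gas phase.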